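How far along its path does the saddle point lie when trimethylsilyl azide adds across methylcyclopropene, and does this step go with its class?

Start with the ring of atoms in which the bonds change, here in the reaction `C[Si](C)(C)[N:3]=[N+:7]=[N-:8].C[C:5]1=[CH:4]C1>>C[Si](C)(C)[N:3]1[N:7]=[N:8][C@@:5]2(C)C[C@@H:4]12`: at the saddle point the reacting atoms N3, N7, N8, C5 and C4 form a ring of five atoms. As drawn, from left to right, this step is a 1,3-dipolar cycloaddition of an azide to an alkene.

Now take the two molecules in turn. The azide is `C[Si](C)(C)[N:3]=[N+:7]=[N-:8]`. Its three nitrogens make a chain: N3 is bonded to silicon, N7 stands in the middle with a formal plus charge, and N8 is the terminal atom with a formal minus charge. The silicon carries three methyl groups and is bonded directly to N3, one of the two nitrogens at the ends of the chain. N8 carries no group at all.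

The alkene is `C[C:5]1=[CH:4]C1`, a ring of three carbons with the double bond C4-C5 inside it. C5 bears a methyl group, C4 bears one hydrogen, and the third ring atom, a methylene unit, is bonded to both of them. That methylene stands next to each reacting carbon.

Now pair the ends. N3, the nitrogen with the silicon group, goes to C4, the carbon with the hydrogen: N3-C4 forms. N8, the bare terminal nitrogen, goes to C5, the carbon with the methyl group: N8-C5 forms. So two new bonds close the ring, one at each end of the azide chain and one at each carbon of the alkene. No bond breaks. C4-C5 drops to a single bond and stays in the ring of three carbons. N3-N7 drops to a single bond as well. N7-N8 is drawn double on both sides of the arrow.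

The product is `C[C@:5]12C[C@H:4]1[N:3]([Si](C)(C)C)[N:7]=[N:8]2`. It holds a five-membered ring of N3, N7, N8, C5 and C4 and a three-membered carbon ring, and the two rings share the C4-C5 bond. The silicon group stays on N3, the methyl group stays on C5, and C4 keeps its hydrogen. C5 is now bonded to N8, C4, the methylene carbon and the methyl carbon.

At B3LYP-D3(BJ)/def2-SVP in the gas phase: electronic energies, counted from the complex of the two partners; a bond's progress is the share made of its change in Wiberg bond order between the path's two ends.

The barrier comes to 18.2 kcal/mol, the reaction energy to -40.2 kcal/mol.

The saddle point has N3-C4 at 2.19 Å (bond order 0.29) and N8-C5 at 2.22 Å (bond order 0.28).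

28%: so far, on the mean, the two forming bonds have come at the saddle point; over 434 steps of the class, computed alike, the median is 35%, and the middle eight tenths run from 26% to 39%: this step lies inside that span.

Of these steps the half with a reaction energy of -21.0 kcal/mol or under has its saddle points at a median of 34%, the other half at 37%: in this class the bonds have come less far at the saddle points of the more downhill steps; this step is of the more downhill half.

Its class beside two others computed alike, in the order of their median reaction energies; each gives that median and the median of how far the bonds have come at the saddle points: 123 steps of the kind a 1,3-dipolar cycloaddition of an azomethine ylide to an alkyne: -67.2 kcal/mol, 21%; this step's own class, 434 steps: -21.0 kcal/mol, 35%; 73 steps of the kind a 1,5-shift of an acyl group between the two oxygens of an enol ester of a 1,3-dicarbonyl compound: +0.3 kcal/mol, 50%.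

Eight of ten or more of the steps of this step's class keep within 9 points of its median; allow for as much on a next step of the class; less far the more downhill that next step is.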